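The question: how high is the barrier of the step `CC[C@]1(C(=O)OC)C[C@@H:4]2[N:3]=[N:7][C@@:1]1(C)[N:5]=[N:9]2>>CC[C@]1(C(=O)OC)C[CH:4]=[N:3][N:7]=[C:1]1C.[N:9]#[N:5]` at each of four levels of theory, when all four use the structures from one optimisation?

C1 carries a methyl group, and its other carbon neighbour is the quaternary ring carbon that bears an ethyl group and the methyl ester. C4 carries one hydrogen, and a methylene group links it to that same quaternary carbon. C1 and C4 are the bridgeheads of the bicycle, and three bridges join them. N3 and N7 make up one bridge, with a nitrogen-nitrogen double bond. N5 and N9 make up a second, also with a nitrogen-nitrogen double bond. The quaternary carbon and the methylene group make up the third.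

Comparing the two sides shows which bonds must change. C1-N5 and N9-C4 break, and N5-N9 leaves as the triple bond of dinitrogen. In the remaining ring, C1-N7 and C4-N3 rise to double bonds, and N3-N7 drops to a single bond. That ring has six atoms, and the methyl, ethyl and ester groups all stay on it. As drawn, from left to right, this step is a retro-Diels-Alder loss of dinitrogen from the bicyclic adduct of an azine and an alkene.

The saddle point and the minima on both sides were optimised at B3LYP-D3(BJ)/def2-SVP, and every other level is a single point on those geometries. What follows is electronic energy at B3LYP-D3(BJ)/def2-SVP in the gas phase wherever nothing else is named, with each barrier counted from the reactant at its lowest located minimum. What does each single point do to the barrier, and in which direction? How wide is the spread of the barriers across the four levels?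

Take the shifts one at a time. For the first single point, set against B3LYP-D3(BJ)/def2-SVP, B3LYP/6-31G(d)//B3LYP-D3(BJ)/def2-SVP moves the barrier, counted from the reactant at its lowest located minimum, by 0.2 kcal/mol, which counts as about the same, both in electronic energy in the gas phase. The second single point shares its basis set with the first. Here, set against B3LYP-D3(BJ)/def2-SVP, B3LYP-D3(BJ)/6-31G(d)//B3LYP-D3(BJ)/def2-SVP moves the barrier, counted from the reactant at its lowest located minimum, by 0.0 kcal/mol, which counts as about the same, both in electronic energy in the gas phase. The third single point uses another functional and another basis set. For this one, set against B3LYP-D3(BJ)/def2-SVP, PBE0-D3(BJ)/def2-TZVP//B3LYP-D3(BJ)/def2-SVP raises the barrier, counted from the reactant at its lowest located minimum, by 2.9 kcal/mol, both in electronic energy in the gas phase.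

Now for the barriers themselves, beginning with the geometry's own level and keeping the same order: the barrier in electronic energy above the reactant at its lowest located minimum in the gas phase, always with the saddle point and the minima on both sides as optimised at B3LYP-D3(BJ)/def2-SVP, comes to 9.8 kcal/mol at B3LYP-D3(BJ)/def2-SVP, 10.0 kcal/mol at B3LYP/6-31G(d), 9.8 kcal/mol at B3LYP-D3(BJ)/6-31G(d) and 12.6 kcal/mol at PBE0-D3(BJ)/def2-TZVP.

The two sides of the step remain: what separates the bicyclic reactant from the six-membered ring and dinitrogen at each level? The geometry's own level places the step at a -33.4 kcal/mol reaction energy in electronic energy between the separate, relaxed molecules of the two sides at B3LYP-D3(BJ)/def2-SVP in the gas phase. The first single point gives a -37.2 kcal/mol reaction energy in electronic energy between the separate, relaxed molecules of the two sides at B3LYP/6-31G(d)//B3LYP-D3(BJ)/def2-SVP in the gas phase. The second brings a -31.6 kcal/mol reaction energy in electronic energy between the separate, relaxed molecules of the two sides at B3LYP-D3(BJ)/6-31G(d)//B3LYP-D3(BJ)/def2-SVP in the gas phase. The third closes the series with a -29.4 kcal/mol reaction energy in electronic energy between the separate, relaxed molecules of the two sides at PBE0-D3(BJ)/def2-TZVP//B3LYP-D3(BJ)/def2-SVP in the gas phase. Outside that comparison, ωB97M-V/def2-TZVP, which benchmarks usually find more accurate, gives this step a reaction energy of -36.8 kcal/mol on the same geometries.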